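The bonds to be made in `CC(=O)[CH:7]=[N+:1]=[N-:9].COC(=O)[C:4]#[C:8]C(F)(F)F>>COC(=O)[C:4]1=[C:8](C(F)(F)F)[N:9]=[N:1][C@H:7]1C(C)=O` are C7-C4 and N9-C8, and no bond breaks as drawn. C7-N1 drops to a single bond, and C4-C8 drops to a double bond. The diazo ketone `CC(=O)[CH:7]=[N+:1]=[N-:9]` contributes a chain of three atoms, C7, N1 and N9, with the acetyl group and a hydrogen on C7, a formal positive charge on N1 and a formal negative charge on N9. The alkyne `COC(=O)[C:4]#[C:8]C(F)(F)F` contributes two atoms, C4 and C8: the methyl ester group stands on C4 and the trifluoromethyl group on C8. The two ends of the chain bond to the two alkyne carbons, so the product `COC(=O)[C:4]1=[C:8](C(F)(F)F)[N:9]=[N:1][C@H:7]1C(C)=O` holds a five-membered ring with the sequence C4, C8, N9, N1, C7. The orientation is fixed by the labels: C7 meets the carbon bearing the ester group, and N9 meets the carbon bearing the trifluoromethyl group. C7 starts with three neighbours, a hydrogen, the acetyl carbon and N1, and ends with four, C4 being the new one. These four differ, so C7 is a stereocentre in the product, drawn as one configuration. N1 keeps its two neighbours, C7 and N9, and takes part in neither new bond. C4 and C8 each gain one neighbour and stand joined by a double bond in the ring. The product as drawn carries no formal charges. Neither the acetyl carbonyl nor the ester carbonyl is among the atoms that react. At the saddle point of this step, the reacting atoms C7, N1, N9, C8 and C4 form a ring of five atoms. How high does this saddle point lie?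

No structure was relaxed in a solvent: each number there rests on single points at the gas-phase geometries and is set against the gas phase; energies are electronic, at B3LYP-D3(BJ)/def2-SVP, the barrier counted from the complex of the two partners; 0.5 kcal/mol or less counts as about the same. The calculation finds a barrier of 16.9 kcal/mol in the gas phase for this step. For acetonitrile, the conductor-like model lowers the barrier by 1.1 kcal/mol; SMD lowers it by 1.6 kcal/mol. For toluene, the conductor-like model lowers the barrier by 0.6 kcal/mol; SMD lowers it by 0.7 kcal/mol. Acetonitrile and toluene leave the barrier about where the other does, 0.5 kcal/mol apart, both in the conductor-like model. Charges are IAO charges. The labelled atoms are C7, N1 and N9 of the diazo unit and C4 and C8 of the alkyne unit; at them C7-C4 and N9-C8 form, C7-N1 drops to a single bond, C4-C8 drops to a double bond, and N1-N9 is drawn as a double bond on both sides of the arrow. Signs aside, the labelled atoms bear 0.17 e less charge at the transition state than at the reactant end of the path. Take 100 steps computed alike whose labelled atoms bear over 0.10 e less charge, signs aside, at the transition state: acetonitrile in the conductor-like model lowers the barrier in 31 of them, leaves it about the same in 35 and raises it in 34; this step is among the 31 with the lower barrier; in SMD acetonitrile lowers this step's barrier.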